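`C[N:4]([SiH3:9])[CH:3]=[O:8]`

Start with the reactant as drawn, and look at N4. It carries three groups: a methyl group, the silyl group whose silicon is Si9, and C3. That C3 bears one hydrogen and a double bond to O8, so O8 sits two bonds away from N4 and has no silicon on it yet. Here is the step: `C[N:4]([SiH3:9])[CH:3]=[O:8]>>C/[N:4]=[CH:3]/[O:8][SiH3:9]`. As drawn, from left to right, this step is a 1,3-shift of a silyl group from nitrogen to oxygen. You can read the changes straight off the drawing. Si9-O8 forms and Si9-N4 breaks. N4-C3 rises to a double bond, and C3-O8 drops to a single bond. The methyl group stays on N4 on both sides, and the hydrogen stays on C3.

What would you expect from these structures alone, before any calculation? The forecaster pictured Si9 bound to N4 and O8 at once in a small cyclic arrangement. It reasoned that the small ring and the distortion of the amide should push the barrier up. It reasoned that the willingness of silicon to expand its coordination should pull the barrier down. The forecaster argued that the nitrogen lone pair would be delocalized into the carbonyl and that O8 would carry substantial negative charge. It concluded that Si9-O8 should begin to form before Si9-N4 was seriously weakened. Reactant and product were expected to be close in stability, so the transition state should sit roughly midway. The forecaster expected a smooth path through a single transition state, with no intermediate and no hidden second stage.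

Now walk along the path, and you need two conventions for that. What follows is electronic energy at B3LYP-D3(BJ)/def2-SVP in the gas phase wherever nothing else is named, with each barrier counted from the minimum at the reactant end of the path. For the bonds, by bond order is meant the Wiberg bond order in the IAO basis. Where does the transition state lie? The transition state lies at 45% of the stretch of the path in which the bonds change. The blind forecast that the transition state would be central holds: judged by how far the bond changes have come at the transition state, 52% on average (under 40% early, over 60% late), the transition state is central; the per cent of the stretch says where it lies on the way, which is another measure.

Turn to Si9 and its two neighbours, O8 and N4. At 50% of the stretch of the path in which the bonds change the electronic energy at B3LYP-D3(BJ)/def2-SVP in the gas phase is 16.1 kcal/mol above the minimum at the reactant end of the path, with Si9-O8 at 1.91 Å (bond order 0.50), Si9-N4 at 2.07 Å (0.41). How high is the barrier? The calculation gives a 13.9 kcal/mol barrier in electronic energy above the minimum at the reactant end of the path at ωB97M-V/def2-TZVP//B3LYP-D3(BJ)/def2-SVP in the gas phase. Beside it stands a 16.5 kcal/mol barrier in electronic energy above the minimum at the reactant end of the path at B3LYP-D3(BJ)/def2-SVP in the gas phase. The blind forecast of 24.0 kcal/mol for the barrier in electronic energy above the minimum at the reactant end of the path at B3LYP-D3(BJ)/def2-SVP in the gas phase came out 7.5 kcal/mol too high.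

Now the sequence at Si9. The blind forecast that Si9-O8 would change before Si9-N4 along the path stays open: the calculation does not settle it. The forecast that the path would run in one stage holds: the path has a single stage.

Go on along the path and keep your eye on Si9-O8 and Si9-N4. At 99% of the stretch of the path in which the bonds change the electronic energy at B3LYP-D3(BJ)/def2-SVP in the gas phase is 6.3 kcal/mol above the minimum at the reactant end of the path, with Si9-O8 at 1.74 Å (bond order 0.70), Si9-N4 at 2.60 Å (0.11). Over the whole step, the calculation arrives at a 5.0 kcal/mol reaction energy in electronic energy between the minima at the two ends of the path at B3LYP-D3(BJ)/def2-SVP in the gas phase.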